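`C[CH2:2][CH2:7][O:9][CH:1]=[O:6]>>C[CH:2]=[CH2:7].[O:9]=[CH:1][OH:6]`

`CC(C)(C)[CH2:2][CH2:7][O:9][CH:1]=[O:6]>>CC(C)(C)[CH:2]=[CH2:7].[O:9]=[CH:1][OH:6]`

The two reactions drawn here belong to one class: read from left to right, each is an ester pyrolysis (syn elimination of an acid from a carboxylic or carbonic ester).

The single change between the two structures is the group on C2: the propyl member has a methyl group there, the 3,3-dimethylbutyl member a tert-butyl group. That group stands directly on a reacting atom. Each molecule is a formate ester: O9 joins the alkyl chain at C7 to the formyl carbon C1, and O6 is the carbonyl oxygen on C1. The bench chemist's reading of the arrows is the same for both reactions. H2-O6 forms, H2-C2 breaks and C7-O9 breaks. C2-C7 rises to a double bond, O9-C1 rises to a double bond, and C1-O6 drops to a single bond. The propyl member gives propene, the 3,3-dimethylbutyl member gives the terminal alkene with its tert-butyl group on C2, and each gives formic acid.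

For either member a barrier is the height above the reactant at its lowest located minimum; the level B3LYP-D3(BJ)/def2-SVP and the gas phase apply to every barrier here; each structure is optimised at B3LYP-D3(BJ)/def2-SVP, and the harmonic frequencies are computed on it at the same level; two barriers that lie 1.0 kcal/mol or less apart count as too close to call; the zero-point-corrected energy is the electronic energy plus the zero-point energy of the harmonic vibrations.

In electronic energy one finds a barrier of 49.8 kcal/mol for the propyl member and of 47.9 kcal/mol for the 3,3-dimethylbutyl member; the gap is 1.9 kcal/mol, and the lower barrier is the 3,3-dimethylbutyl member's.

In the zero-point-corrected energy the calculation gives 44.8 kcal/mol for the propyl member and 42.9 kcal/mol for the 3,3-dimethylbutyl member: the 3,3-dimethylbutyl member has the lower barrier, by 1.9 kcal/mol.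

Going from electronic energy to the zero-point-corrected energy, the barrier of the propyl member moves by -5.0 kcal/mol, that of the 3,3-dimethylbutyl member by -5.0 kcal/mol: taken as the 3,3-dimethylbutyl member's barrier less the propyl member's, the gap is -1.9 kcal/mol before the change and after, the same to the tenth.

With 157 pairs of 169 reactions of this class counted, the same change of the kind of energy moves a barrier by 4.6 kcal/mol in the median and a pair's gap by 0.2 kcal/mol, sizes without sign; eight of ten gaps move by 0.4 kcal/mol or less; where the gap is called in electronic energy, in 105 pairs, the order holds in the zero-point-corrected energy in 102, turns in none and is too close to call in 3; this pair is one of those counted.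

If a further pair of this class is in question, the gap in electronic energy stands for the gap in the zero-point-corrected energy, give or take 0.4 kcal/mol in eight cases of ten; against a gap's 0.2 kcal/mol, a barrier's own median move is 4.6 kcal/mol: twice as much or more; what is counted is what the change of the kind of energy does to a pair's gap, not the error of the harmonic treatment.

This pair's own move of the gap, 0.0 kcal/mol, lies within the 0.4 kcal/mol that covers eight cases of ten; and the order stands: the lower barrier is the 3,3-dimethylbutyl member's in electronic energy and in the zero-point-corrected energy.

How often such an estimate holds was counted on some computed cases of the class; for further cases it may hold less often.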